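Bonds to account for in `Fc1ccc([C:7]#[N+:9][S-:2])cc1.C[C:4]#[C:1]Br>>C[c:4]1[c:7](-c2ccc(F)cc2)[n:9][s:2][c:1]1Br`: C7-C4 and S2-C1 are the new ones, and no bond is drawn as broken outright. The step drawn here, read from left to right, is a 1,3-dipolar cycloaddition of a nitrile sulfide to an alkyne. One molecule on the left is `Fc1ccc([C:7]#[N+:9][S-:2])cc1`, the nitrile sulfide. C7 is triple-bonded to N9, N9 carries the formal plus charge, and S2 is the chain end with the formal minus charge. On C7 hangs a phenyl ring with a fluorine para to the attachment point. The other molecule is `C[C:4]#[C:1]Br`, a bromoalkyne: propyne with bromine on its end carbon. C4 carries the methyl group, C1 carries the bromine, and C4-C1 is the triple bond. The right side is `C[c:4]1[c:7](-c2ccc(F)cc2)[n:9][s:2][c:1]1Br`, an isothiazole. Its ring is five-membered. Going round it: S2, N9, C7, C4, C1, and back to S2. That pairs the nitrile carbon with the methyl-bearing alkyne carbon and the sulfur with the bromine-bearing one. Drawn with localised bonds, the ring has C7-N9 as a double bond in place of the triple bond, and C4-C1 likewise. The formal charges on N9 and S2 are absent on this side. A reaction energy is the difference between the separate, relaxed molecules of the two sides; only the level of the energy changes: the geometries are those of B3LYP-D3(BJ)/def2-SVP; the energies are electronic, in the gas phase. From M06-2X/def2-TZVP to ωB97M-V/def2-TZVP this step's reaction energy goes from -79.9 kcal/mol to -87.5 kcal/mol; that is a shift of -7.6 kcal/mol. In this class, with 396 steps counted, the shift has a median of -6.8 kcal/mol, eight of ten from -7.8 kcal/mol to -5.9 kcal/mol; among those counted, this step lies inside that span. Given a further step of the class, the estimate of the reaction energy at ωB97M-V/def2-TZVP is the value at M06-2X/def2-TZVP less 6.8 kcal/mol; the margin is 1.0 kcal/mol, that span's farthest reach from its median; such a margin covers the move from one level to the other and says nothing of the error left at the second. On this step: -79.9 kcal/mol less 6.8 kcal/mol gives -86.7 kcal/mol, where ωB97M-V/def2-TZVP gives -87.5 kcal/mol; the difference, 0.8 kcal/mol, is inside the margin.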